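Notes to self on one small change. The diene partner is the same in both reactions: `F/[CH:2]=[CH:7]/[CH:1]=[CH2:5]`, with the fluorine on C2 and a bare methylene end at C5. The carbonyl partner is `CN(C)C(=O)C[CH:4]=[O:3]` in the dimethylcarbamoyl member and `c1cc(C[CH:4]=[O:3])co1` in the 3-furyl member. As drawn, the reaction is `F/[CH:2]=[CH:7]/[CH:1]=[CH2:5].CN(C)C(=O)C[CH:4]=[O:3]>>CN(C)C(=O)C[C@@H:4]1[C@H:2](F)[CH:7]=[CH:1][CH2:5][O:3]1`. C2-C4 forms and C5-O3 forms, closing a six-membered ring. C7-C1 rises to a double bond, while C2-C7, C1-C5 and C4-O3 each drop to a single bond. C4 bears a methylene in both members, and the varied group stands on that methylene. The change therefore sits one atom away from C4 and on no reacting atom.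

The forecaster reasoned that the dimethylcarbamoyl group would pull density from C4 and O3 through the saturated carbon. It reasoned that this would make the carbonyl more electrophilic. The forecaster thought that the 3-furyl group would push a little density toward the aldehyde. It expected the two side chains to ask for similar room. The forecaster expected the dimethylcarbamoyl member to have the lower barrier. It reasoned that the methylene would insulate C4 and damp the gap.

Unless the sentence names something else, read every energy as electronic energy at ωB97M-V/def2-TZVP on geometries from B3LYP-D3(BJ)/def2-SVP in the gas phase and every barrier as measured from the separated molecules. As to the ordering of the two members, the blind forecast that the dimethylcarbamoyl member would have the lower barrier holds: the barrier in electronic energy above the separated molecules at ωB97M-V/def2-TZVP//B3LYP-D3(BJ)/def2-SVP in the gas phase for the 3-furyl member, 25.2 kcal/mol, is higher than that for the dimethylcarbamoyl member, 23.8 kcal/mol. On the size of the gap, the blind forecast of 1.5 kcal/mol for the gap by which the dimethylcarbamoyl member would lie below the other, both barriers taken in electronic energy above the separated molecules at ωB97M-V/def2-TZVP//B3LYP-D3(BJ)/def2-SVP in the gas phase, came out 0.1 kcal/mol too large, which counts as a hit. In the calculation, the barrier in electronic energy above the separated molecules at ωB97M-V/def2-TZVP//B3LYP-D3(BJ)/def2-SVP in the gas phase of the 3-furyl member lies 1.4 kcal/mol above that of the dimethylcarbamoyl member.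

Now the transition states, bond by bond. The changed methylene sits on C4. The bond to ask about is C2-C4, and then C5-O3 at the carbonyl oxygen. How far has each come? The bond orders are of Wiberg's kind, in the IAO basis, at B3LYP-D3(BJ)/def2-SVP. The two members are about the same in the mean share of their change in bond order that the two forming bonds have made, the share of its change in bond order that C2-C4 has made, the share of its change in bond order that C5-O3 has made and the synchronicity, all at the transition state. Within the dimethylcarbamoyl member, C2-C4 is further along than C5-O3 at the transition state of the dimethylcarbamoyl member. For the position along the path, the transition state is central in both members.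

Where does each step end? Comparing the two products with their starting molecules, the reaction energy in electronic energy between the separate, relaxed molecules of the two sides at ωB97M-V/def2-TZVP//B3LYP-D3(BJ)/def2-SVP in the gas phase for the 3-furyl member, -27.4 kcal/mol, is higher than that for the dimethylcarbamoyl member, -30.2 kcal/mol.

One check remains, on the geometry's own functional: the barrier in electronic energy above the separated molecules at B3LYP-D3(BJ)/def2-SVP in the gas phase for the 3-furyl member, 19.0 kcal/mol, is higher than that for the dimethylcarbamoyl member, 17.1 kcal/mol.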